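At the reactant end of the path stand two separate molecules. One is the azide `Fc1ccc([N:3]=[N+:6]=[N-:1])cc1`, a chain of three nitrogen atoms, N3, N6 and N1, attached through N3 to a benzene ring that carries fluorine at the para position. N6 bears a formal positive charge and the terminal N1 a formal negative one. The other is the alkene `CS(=O)(=O)/[CH:4]=[CH:7]/C`, whose double bond C4-C7 joins two carbons that each carry one hydrogen: C4 bears the methylsulfonyl group and C7 a methyl group.

The change as drawn is `Fc1ccc([N:3]=[N+:6]=[N-:1])cc1.CS(=O)(=O)/[CH:4]=[CH:7]/C>>CS(=O)(=O)[C@H:4]1[N:3](c2ccc(F)cc2)[N:6]=[N:1][C@@H:7]1C`. Two bonds form: N3-C4, which joins the nitrogen bearing the benzene ring to the carbon bearing the sulfonyl group, and N1-C7, which joins the terminal nitrogen to the carbon bearing the methyl group. C4-C7 drops to a single bond, and N3-N6 drops to a single bond as well. The product carries a ring of five atoms. Its members run N3, N6, N1, C7, C4 in that order, with N6 and N1 joined by a double bond as drawn; the fluorinated benzene ring stays on N3, the methylsulfonyl group on C4 and the methyl group on C7.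

As drawn, from left to right, this step is a 1,3-dipolar cycloaddition of an azide to an alkene.

The drawing leaves open how high the path climbs and where on it the transition state lies. For all that comes, unless something else is named, an energy here is an electronic energy at B3LYP-D3(BJ)/def2-SVP in the gas phase and a barrier is counted from the complex of the two partners. For the bonds, the charges are IAO charges and the bond orders are of Wiberg's kind, in the IAO basis. Along the path the bonds change in one stage.

On the climb, the atoms to look at are N3 with C4 and N1 with C7. At 24% of the stretch of the path in which the bonds change, the electronic energy at B3LYP-D3(BJ)/def2-SVP in the gas phase is 14.5 kcal/mol above the complex of the two partners, with N3-C4 at 2.33 Å (bond order 0.14), N1-C7 at 2.29 Å (0.17).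

Where does the transition state lie? The transition state is reached at 47% of the stretch of the path in which the bonds change.

How high is that point? The climb to it comes out as an 18.6 kcal/mol barrier at B3LYP-D3(BJ)/def2-SVP in the gas phase, in electronic energy, above the complex of the two partners. Next to it stands a 22.1 kcal/mol barrier at ωB97M-V/def2-TZVP//B3LYP-D3(BJ)/def2-SVP in the gas phase, in electronic energy, above the complex of the two partners.

How far have the two forming bonds come there? The two forming bonds have made 39% of their change in bond order at the transition state, on average: by that measure (under 40% early, over 60% late) it is early; where it lies on the way, in per cent of the stretch, is another measure.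

Beyond the saddle point, the atoms to look at are again N3, C4, N1 and C7. At 97% of the stretch of the path in which the bonds change, the electronic energy at B3LYP-D3(BJ)/def2-SVP in the gas phase is 8.5 kcal/mol below the complex of the two partners, with N3-C4 at 1.59 Å (bond order 0.91), N1-C7 at 1.51 Å (0.95). From the point at 97% of that stretch the energy has 9.8 kcal/mol yet to fall to the minimum at the product end of the path. The step has a reaction energy of -18.3 kcal/mol at B3LYP-D3(BJ)/def2-SVP in the gas phase, in electronic energy, between the minima at the two ends of the path.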